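Which bonds have to be made and broken in `CO[C:7]1=[N:2][C@H:1](OC(C)(C)C)[CH2:4]1>>CO[C:7](/[N:2]=[CH:1]/OC(C)(C)C)=[CH2:4]`, and how much does its barrier depend on the way it is calculated?

As drawn, from left to right, this step is a four-electron ring opening of a 1-azetine.

The bond that has to break is C4-C1, between the ring methylene carbon C4 and the ring carbon C1. C4-C7 rises to a double bond. N2-C1 rises to a double bond. C7-N2 drops to a single bond. No new bond joins two atoms that were unbonded in the reactant.

Now look at the reactant, `CO[C:7]1=[N:2][C@H:1](OC(C)(C)C)[CH2:4]1`. Its ring has four atoms: walking round it you meet C7, N2, C1 and C4, and C4 is bonded back to C7. C7 carries a methoxy group as its one substituent outside the ring. N2 carries nothing outside the ring. C1 carries a tert-butoxy group through its oxygen atom, along with one hydrogen, and the structure is drawn with a defined configuration at this carbon. C4 carries two hydrogens and no other group. The two oxygen substituents stand on ring carbons that are separated by N2 on one side and by C4 on the other.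

The product, `[CH2:4]=[C:7](/[N:2]=[CH:1]/OC(C)(C)C)OC`, is an open chain running through C4, C7, N2 and C1. It has a methylene end at C4, the methoxy group on C7, and the tert-butoxy group and one hydrogen on C1 at the other end.

Both barriers are electronic energies in the gas phase, counted from the reactant at its lowest located minimum, on geometries from B3LYP-D3(BJ)/def2-SVP. From B3LYP-D3(BJ)/def2-SVP to B3LYP-D3(BJ)/def2-TZVP this step's barrier goes from 23.6 kcal/mol to 23.3 kcal/mol: by -0.3 kcal/mol. For that change the class's median is -1.3 kcal/mol over 328 steps computed alike; eight of ten lie between -1.7 kcal/mol and -0.7 kcal/mol; this step lies over the upper end of that span. A next step of this class computed alike: its barrier at B3LYP-D3(BJ)/def2-SVP plus the class's median, give or take 0.6 kcal/mol, is what to expect at B3LYP-D3(BJ)/def2-TZVP: it held in eight of ten or more of these steps. This step's own sum, 22.3 kcal/mol, misses its barrier at B3LYP-D3(BJ)/def2-TZVP by 1.0 kcal/mol: more than the allowance.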